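What could the forecaster see? I list it. The two drawn structures, the bonds that change, the level and the medium. No energy, no length, no bond order.

I read the structures myself. The reactant is `C[C:3](=O)[C@@:9]1(C)[CH2:5][C@@H:4]1C`. It has a three-membered ring made of C9, C5 and C4. C9 bears a methyl group and the acetyl group, whose carbonyl carbon is C3. C4 bears a methyl group and a hydrogen. C5 is a methylene. The product is `C[C:3](=O)[C@@H:4](C)[C:9](C)=[CH2:5]`, an open chain. I set the two side by side. C4-C3 forms. C9-C3 breaks. C4-C5 breaks. C9-C5 rises to a double bond. The four reacting atoms make a ring of four at the saddle point. The acetyl group sits on C9 in the reactant and on C4 in the product.

Now the forecaster's reasoning. The forecaster reasoned that two strong carbon-carbon single bonds would have to stretch with only one new bond to pay for them. It reasoned that this should demand a large reorganisation, so the barrier should be high. The forecaster pictured both breaking bonds as stretched beyond bonding distance at the transition state. It guessed the same length for the two of them. The forecaster judged that bond breaking and bond making would both stand near the middle of their change, so the transition state should be central. It expected this even with a product that should lie below the reactant.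

I turn to the geometry at the saddle point. The calculation gives lengths of 1.60 Å for C4-C3 and 1.57 Å for C9-C3 and 2.20 Å for C4-C5 at the transition state. On the two breaking bonds: C4-C5 at the transition state, 2.20 Å, is longer than C9-C3, 1.57 Å.

Next I want bond orders, and I need to know what they mean: the bond orders are of Wiberg's kind, in the IAO basis and the charges are IAO charges, at B3LYP-D3(BJ)/def2-SVP on the data set's geometries. The calculation gives a C4-C3 bond order of 0.77 at the transition state and a C9-C3 bond order of 0.80. For the ring bond it gives a C4-C5 bond order of 0.39, and for the bond to the methylene a C9-C5 bond order of 1.40. On how much each has changed: C4-C3 has made 81% of its change in bond order, and C9-C3 has made 17% of its change in bond order. For the ring bond, C4-C5 has made 61% of its change in bond order. On the acetyl group's two bonds: at the transition state, C9-C3 is less advanced than C4-C3. As an average, the three forming and breaking bonds have made 53% of their change in bond order on average at the transition state.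

Now the energies. One convention before any of them: unless something else is named, an energy here is an electronic energy at B3LYP-D3/TZVP in the gas phase, and a barrier is counted from the reactant as the data set optimised it on its own. The RGD1 data set gives the energies, at B3LYP-D3/TZVP; ours, on the set's geometries, are the bond orders and charges, at B3LYP-D3(BJ)/def2-SVP; the set assigned the saddle point to this reaction with a trained classifier, and it reports no path followed from it at a DFT level. For the forward direction the calculation gives a barrier of 76.9 kcal/mol in electronic energy at B3LYP-D3/TZVP in the gas phase (above the reactant as the data set optimised it on its own). Between the two sides it gives a -6.3 kcal/mol reaction energy in electronic energy at B3LYP-D3/TZVP in the gas phase (between the molecules of the two sides, each as the data set optimised it on its own). For the way back it gives an 83.2 kcal/mol reverse barrier in electronic energy at B3LYP-D3/TZVP in the gas phase (above the product as the data set optimised it on its own).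

I go through the items one by one. On the barrier: the blind forecast of 60.0 kcal/mol for the barrier in electronic energy at B3LYP-D3/TZVP in the gas phase (above the reactant as the data set optimised it on its own) came out 16.9 kcal/mol too low. On the bond from C9 to the acetyl carbon: the blind forecast of 2.10 Å for C9-C3 at the transition state came out 0.53 Å too long. On the ring bond: the forecast of 2.10 Å for C4-C5 came out 0.10 Å too short, which counts as a hit. On the position of the transition state: the blind forecast that the transition state would be central holds: the transition state is central.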